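Given `C([N:3]1[C@H](Cc2ccc(NC(=O)[C@H]3c4c(CC3)sc(n4)-c3ccc(cc3)F)cc2)CC[C@@H]1[C@H](O)c1ccccc1)CC[CH2:7][Br:2]>>C1[C@H](c2nc(sc2C1)-c1ccc(F)cc1)C(=O)Nc1ccc(C[C@@H]2CC[C@@H]([N+:3]32CCC[CH2:7]3)[C@H](O)c2ccccc2)cc1.[Br-:2]`, the forecaster thought of an attack from the back by N3 on C7, the primary carbon bearing bromine. What happens here is a displacement of bromide by an amine of the same chain, which closes a ring.

What has to be known before any figure can be named? One must ask what the attack costs. The forecaster reasoned that two neutral groups would become a separated cation and anion, and that nothing would screen that charge in the gas phase. It concluded that the transition state should be late, with much of the charge developed.

What might ease that cost? The forecaster judged that a five-membered closure would place the nitrogen lone pair well and would freeze only a few rotors of the four-carbon tether. The tether should also prevent a collinear approach, and that should add some cost. The forecaster expected N3 to pay a price on becoming quaternary between two substituted ring carbons, and expected its alkyl substituents to help carry the positive charge.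

And the hydroxyl group beside the ring? The forecaster pictured it turning toward the departing bromine to stabilise it. Such help should bring the barrier below that of an unassisted case in the gas phase. For the geometry, the forecaster expected a strongly stretched C7-Br2 and a fairly short N3-C7, as a late transition state with a constrained ring should have.

Each of these claims needs a number. The energies and structures were computed with a neural network potential, OrbMol v2. Numbers mean gas-phase free energy (low modes after Grimme, at 298 K and 1 atm), counted from the minimum at the start of the path.

How high is the climb? For this closure the calculation arrives at a barrier of 28.3 kcal/mol. The blind guess of 24.0 kcal/mol for the barrier lies 4.3 kcal/mol under the calculated value. The path started from a single initial conformer.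

What does the step cost as a whole? It carries a reaction energy of 4.0 kcal/mol, from one end of the path to the other, with the products still together as an ion pair.

How far have the two bonds changed at the transition state? GFN2-xTB gave the Wiberg bond orders. The computation shows N3-C7 with a bond order of 0.31 in the transition state, and C7-Br2 with a bond order of 0.55. These values put the transition state earlier than the late one the forecaster expected.

Those are bond orders; what of the distances? A distance needs a yardstick, and for the new bond there is an N3-C7 distance of 1.51 Å at the product end of the path. Against it the optimised saddle point has an N3-C7 separation of 2.07 Å in the transition structure. The guess of 2.08 Å for N3-C7 is 0.01 Å longer than the calculated value.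

The bond that breaks needs its own yardstick, which is a C7-Br2 distance of 1.96 Å at the path's start. Against it stands a C7-Br2 distance of 2.49 Å in the transition state. The guess of 2.60 Å for C7-Br2 is 0.11 Å longer than the calculated value. The potential approximates ωB97M-V in def2-TZVPD. The uphill reaction energy belongs to the gas phase. A polar solvent stabilises the ammonium and bromide ions, and there such a ring closure runs downhill.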